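`C/[N:1]=[C:9](\c1ccccn1)[O:5][c:4]1ccccc1`

C4-N1 to be made, C4-O5 to be broken: both stand in `C/[N:1]=[C:9](\c1ccccn1)[O:5][c:4]1ccccc1>>C[N:1]([C:9](c1ccccn1)=[O:5])[c:4]1ccccc1`. As drawn, from left to right, this step is a Chapman rearrangement.

What is the reactant? It is built around C9, a carbon with three neighbours. C9 carries a double bond to N1, a single bond to O5 and a single bond to a pyridine ring, joined through the ring carbon next to the ring nitrogen. That ring has six atoms, one of them nitrogen, and none of its bonds is on the list of those that change.

What stands on the two heteroatoms? N1 bears a methyl group, and its remaining bonds go to C9. O5 links C9 to C4, and C4 is a carbon of a phenyl ring with no substituent of its own. In the reactant the phenyl group therefore stands on oxygen.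

How are the reacting atoms connected? They form a chain of four: C4 is bonded to O5, O5 to C9, and C9 to N1. C4 and N1 are the two ends of that chain, with no bond between them in the reactant.

What changes along the chain? C4-N1 forms and C4-O5 breaks, and the phenyl group passes from O5 to N1 in the same step. At C9, the C9-N1 bond drops to a single bond and O5-C9 rises to a double bond.

What is new in the product? `C[N:1]([C:9](=[O:5])c1ccccn1)[c:4]1ccccc1` is an amide: O5 is now a carbonyl oxygen on C9, and N1 bears three carbon substituents, namely the methyl group, the phenyl carbon C4 and C9.

The geometries come from B3LYP-D3(BJ)/def2-SVP; the barriers, electronic energies in the gas phase, count from the reactant at its lowest located minimum. 39.1 kcal/mol at B3LYP-D3(BJ)/def2-SVP, 39.1 kcal/mol at ωB97M-V/def2-TZVP: this step's barrier moves by 0.0 kcal/mol between the two. Eight of ten of the 117 steps of its class computed alike show a move between -0.8 kcal/mol and +1.3 kcal/mol, with a median of +0.3 kcal/mol: this step lies inside that span. The class's median move, +0.3 kcal/mol, is small: what counts on a next step of this class computed alike is the allowance: the barrier at B3LYP-D3(BJ)/def2-SVP with the median added came within 1.1 kcal/mol of the barrier at ωB97M-V/def2-TZVP in eight of ten or more of these steps. This step's own sum, 39.4 kcal/mol, misses its barrier at ωB97M-V/def2-TZVP by 0.3 kcal/mol: within the allowance; with nothing added the two barriers lie 0.0 kcal/mol apart; this step is itself among the 117 steps counted.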